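A chemist reading this result should start with what the forecaster had on the desk: the two drawn molecules, the list of bonds that change, the level and the medium. No number of the calculation was in front of it. The step as drawn is `C1CC(/[CH:1]=[S+:4]/[O-:3])C1.C[C:8]#[C:6]Br>>C[C:8]1=[C:6](Br)[O:3][S:4][C@@H:1]1C1CCC1`. As drawn, from left to right, this step is a 1,3-dipolar cycloaddition of a sulfine (a thiocarbonyl oxide) to an alkyne. Partner A is `[O-:3]/[S+:4]=[CH:1]/C1CCC1`, which bears C1, O3 and S4, and partner B is `C[C:8]#[C:6]Br`, which bears C6 and C8.

Start with the drawing. In partner A, C1 carries one hydrogen and the cyclobutyl ring and is double-bonded to S4. S4 has the formal plus charge, and O3 on sulfur has the formal minus charge. In partner B the triple bond runs between C8 and C6, with the methyl group on C8 and the bromine on C6. The two new bonds are C1-C8 and O3-C6, and they close a ring of five atoms: C1, C8, C6, O3 and S4. C1-S4 drops to a single bond, and the drawn product keeps a double bond between C8 and C6.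

The forecaster reasoned that C1 was the electrophilic end of the dipole. It reasoned that O3 was a hard atom of low polarisability, and that its bond to carbon would develop late. The forecaster judged C8 the better electron source because of its methyl group, a reason that is probably mistaken, since a methyl group pushes the π electrons towards the far carbon, here C6. On the forecaster's premises, the contact from C1 to C8 should lead at the transition state, and O3-C6 should stay the longer of the two. For the height of the barrier, the forecaster argued that alkynes were poorer partners than alkenes because the forming ring forced the linear alkyne to bend. It thought sulfines not especially reactive as dipoles. The forecaster reasoned from both points to a figure for the barrier. The forecaster pictured one bond well along and the other still long, with the alkyne only partly bent. It concluded that the transition state would be central.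

Now to the calculation. The saddle point it locates has a single imaginary frequency of 400i cm-1, and along the path the bonds change in one stage.

The carbon-carbon contact is the natural place to begin, and the optimised structure has C1-C8 at 2.30 Å at the transition state. The forecast of 2.15 Å for C1-C8 came out 0.15 Å too short, which counts as a hit. The path ends with C1-C8 at 1.52 Å at the product end of the path.

Turning to the oxygen end, the saddle point has O3-C6 at 2.16 Å at the transition state. The forecast of 2.45 Å for O3-C6 came out 0.29 Å too long. The guess that O3-C6 would stay the longer contact does not hold: it is the shorter. This contact ends the path with O3-C6 at 1.35 Å at the product end of the path.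

The motion across the saddle point divides up like this: C1-C8 makes up 49% of the stretching of the two forming bonds in the imaginary mode, and O3-C6 makes up 51% of the stretching of the two forming bonds in the imaginary mode.

How far have the bonds come at this point? A yardstick is needed for that, and here by bond order is meant the Wiberg bond order in the IAO basis, by charge the IAO charge, at B3LYP-D3(BJ)/def2-SVP. The two new contacts show a C1-C8 bond order of 0.30 at the transition state and an O3-C6 bond order of 0.28. The old framework shows a C1-S4 bond order of 1.35, a C8-C6 bond order of 2.42 and an O3-S4 bond order of 1.16. As a share of the whole change, C1-C8 stands at 31% of its change in bond order, and O3-C6 stands at 26% of its change in bond order. On average the two forming bonds stand at 28% of their change in bond order, and the structure has a synchronicity of 0.92 at the transition state. The blind forecast that the transition state would be central does not hold: the transition state is early.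

Charge is worth a look as well. The calculation gives a net charge of 0.00 e on partner A at the transition state and a net charge of 0.00 e on partner B at the transition state. On the sulfine carbon the path starts with a charge of -0.40 e on C1 at the reactant end of the path and then comes a charge of -0.28 e on C1 at the transition state. On oxygen it starts with a charge of -0.79 e on O3 at the reactant end of the path and then comes a charge of -0.70 e on O3 at the transition state.

That leaves the energy, where a convention comes in: what follows is electronic energy at ωB97X-D/def2-TZVP on geometries from B3LYP-D3(BJ)/def2-SVP in the gas phase wherever nothing else is named, with each barrier counted from the separated molecules. The step as a whole comes with a -52.0 kcal/mol reaction energy in electronic energy between the separate, relaxed molecules of the two sides at ωB97X-D/def2-TZVP//B3LYP-D3(BJ)/def2-SVP in the gas phase.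

What does it cost to get the two molecules into shape at the saddle point? The electronic distortion energy of partner A at B3LYP-D3(BJ)/def2-SVP in the gas phase, 10.9 kcal/mol, is smaller than that of partner B, 13.3 kcal/mol. Once they are in that shape, the pair has an electronic interaction energy of -10.0 kcal/mol between the two distorted partners at the transition state at B3LYP-D3(BJ)/def2-SVP in the gas phase.

The orbitals of the separate molecules are the other thing a chemist asks about. Partner A has the HOMO of partner A at -6.6 eV at B3LYP-D3(BJ)/def2-SVP and the LUMO of partner A at -1.9 eV at B3LYP-D3(BJ)/def2-SVP. Partner B has the HOMO of partner B at -6.9 eV at B3LYP-D3(BJ)/def2-SVP and the LUMO of partner B at 0.3 eV at B3LYP-D3(BJ)/def2-SVP. The gap from the HOMO of partner B to the LUMO of partner A at B3LYP-D3(BJ)/def2-SVP, 5.0 eV, is smaller than the gap from the HOMO of partner A to the LUMO of partner B at B3LYP-D3(BJ)/def2-SVP, 6.9 eV.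

A surrounding medium is one question about the height of the climb. Going from the gas phase to a conductor-like polarizable continuum model of acetonitrile at B3LYP-D3(BJ)/def2-SVP, in electronic energy, raises the barrier, counted from the separated molecules, by 1.6 kcal/mol. Going from the gas phase to a conductor-like polarizable continuum model of toluene at B3LYP-D3(BJ)/def2-SVP, in electronic energy, moves the barrier, counted from the separated molecules, by 1.0 kcal/mol, which counts as about the same.

The remaining question is how high the climb stands from one method to the next. With the saddle point and the minima on both sides kept as optimised at B3LYP-D3(BJ)/def2-SVP, the barrier in electronic energy above the separated molecules in the gas phase comes to 14.3 kcal/mol at B3LYP-D3(BJ)/def2-SVP, 23.2 kcal/mol at B3LYP/6-31G(d), 14.2 kcal/mol at B3LYP-D3(BJ)/6-31G(d), 25.3 kcal/mol at M06-2X/def2-TZVP and 27.3 kcal/mol at ωB97X-D/def2-TZVP. The blind forecast of 24.0 kcal/mol for the barrier in electronic energy above the separated molecules at ωB97X-D/def2-TZVP//B3LYP-D3(BJ)/def2-SVP in the gas phase came out 3.3 kcal/mol too low.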